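Both reactants are formamides, `C#CCC[NH:4][CH:6]=O` and `O=[CH:6][NH:4]C1CC1`. Carbon C6 carries the oxygen and the formyl hydrogen H6, and nitrogen N4 carries H4 and one further group. That group is the one change between the two reactions: a but-3-ynyl chain in one, a cyclopropyl ring in the other. It sits directly on N4, a reacting atom, and none of its own bonds takes part. The step is the same in both: H6-H4 forms, C6-H6 breaks, N4-H4 breaks, and C6-N4 rises to a double bond. The products are dihydrogen and an isocyanate, `C#CCC[N:4]=[C:6]=O` or `O=[C:6]=[N:4]C1CC1`. The reacting atoms N4, C6, H4 and H6 form a ring of four atoms at the transition state.

The forecaster reasoned that this group could act only through N4. It should change how readily N4 releases H4 and how well N4 supports the developing double bond to C6. The but-3-ynyl chain was thought to be a plain primary alkyl group, with only a weak inductive pull from its triple bond. The cyclopropyl ring should behave like a weak pi system and conjugate with the unsaturated center at N4. It should also withdraw sigma density from N4 and make H4 a little easier to shed. The forecaster concluded that both effects would favour the cyclopropyl member and give it the lower barrier. Neither effect should be strong, and the gap should be slight.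

Energies are given in electronic energy at ωB97M-V/def2-TZVP//B3LYP-D3(BJ)/def2-SVP in the gas phase, unless something else is named, and a barrier is counted from the minimum at the reactant end of the path. On the order of the two members, the blind forecast that the cyclopropyl member would have the lower barrier holds: the barrier in electronic energy above the minimum at the reactant end of the path at ωB97M-V/def2-TZVP//B3LYP-D3(BJ)/def2-SVP in the gas phase for the cyclopropyl member, 84.1 kcal/mol, is lower than that for the but-3-ynyl member, 86.2 kcal/mol. In the calculation, the barrier in electronic energy above the minimum at the reactant end of the path at ωB97M-V/def2-TZVP//B3LYP-D3(BJ)/def2-SVP in the gas phase of the but-3-ynyl member lies 2.1 kcal/mol above that of the cyclopropyl member. The blind forecast of 1.5 kcal/mol for the gap by which the cyclopropyl member would lie below the other, both barriers taken in electronic energy above the minimum at the reactant end of the path at ωB97M-V/def2-TZVP//B3LYP-D3(BJ)/def2-SVP in the gas phase, came out 0.6 kcal/mol too small, which counts as a hit.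

Each transition state can now be read bond by bond, and bond orders are Wiberg bond orders in the IAO basis, at B3LYP-D3(BJ)/def2-SVP. The group stands on N4. How far has N4-H4 come in each member? N4-H4 is further along than H6-H4 at the transition state of the cyclopropyl member, and N4-H4 and C6-H6 are about equally far along at the transition state of the cyclopropyl member. With the chain on N4, at the transition state of the but-3-ynyl member, H6-H4 is less advanced than N4-H4. C6 stands one bond from N4 and carries H6. What of C6-H6 and the new H6-H4 bond? At the transition state of the cyclopropyl member, H6-H4 is less advanced than C6-H6, and at the transition state of the but-3-ynyl member, H6-H4 is less advanced than C6-H6. Set side by side, the two members are about the same in the mean share of their change in bond order that the three forming and breaking bonds have made, the share of its change in bond order that H6-H4 has made, the share of its change in bond order that C6-H6 has made, the share of its change in bond order that N4-H4 has made and the synchronicity, all at the transition state.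

Where on the path does the saddle point stand? The transition state is central in both members. And where does the step end? The reaction energy in electronic energy between the minima at the two ends of the path at ωB97M-V/def2-TZVP//B3LYP-D3(BJ)/def2-SVP in the gas phase for the cyclopropyl member, 26.6 kcal/mol, and that for the but-3-ynyl member, 26.9 kcal/mol, are about the same.

The two barriers can also be read at the level of the geometries. The cyclopropyl member has a barrier of 80.9 kcal/mol in electronic energy above the minimum at the reactant end of the path at B3LYP-D3(BJ)/def2-SVP in the gas phase for the cyclopropyl member. The but-3-ynyl member has a barrier of 83.4 kcal/mol in electronic energy above the minimum at the reactant end of the path at B3LYP-D3(BJ)/def2-SVP in the gas phase for the but-3-ynyl member.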